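What does the drawing itself commit us to? The step reads `OC[C:9](COC/[CH:7]=[CH:8]/[CH:6]=[CH2:4])=[CH2:5]>>OC[C@:9]12COC[C@@H:7]1[CH:8]=[CH:6][CH2:4][CH2:5]2`. C9 carries a hydroxymethyl group and one end of a tether, and its double bond goes to C5, a bare methylene end. The tether runs from C9 through a methylene, an oxygen and a second methylene to C7. C7 opens a chain of four carbons, C7, C8, C6 and C4, which closes with a methylene end at C4. Two bonds form, C4-C5 and C7-C9. C6-C8 rises to a double bond, while C8-C7, C4-C6 and C5-C9 each drops to a single bond. The product then has a ring of six carbons and a ring of five atoms that holds the oxygen, and the two rings share C7-C9.

The step drawn here, read from left to right, is an intramolecular Diels-Alder reaction.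

What stands behind any energy for this step? A saddle point and the minima on both sides, all optimised at B3LYP-D3(BJ)/def2-SVP; at that saddle point the ring fusion is trans. Every other level is a single point on those structures. That leaves a sceptic two questions. How far does the barrier depend on the level used for the energy? And how far does the reaction energy depend on it?

What follows is electronic energy at B3LYP-D3(BJ)/def2-SVP in the gas phase, with each barrier counted from the reactant at its lowest located minimum, wherever nothing else is named.

Take the barrier, and begin with a change of both functional and basis set: from B3LYP-D3(BJ)/def2-SVP to M06-2X/6-31G(d)//B3LYP-D3(BJ)/def2-SVP the barrier, counted from the reactant at its lowest located minimum, rises by 1.6 kcal/mol; both barriers are in electronic energy in the gas phase. Next comes another functional on the basis set of the geometry's own level: from B3LYP-D3(BJ)/def2-SVP to ωB97X-D/def2-SVP//B3LYP-D3(BJ)/def2-SVP the barrier, counted from the reactant at its lowest located minimum, rises by 3.3 kcal/mol; both barriers are in electronic energy in the gas phase. That functional then gets another basis set: from B3LYP-D3(BJ)/def2-SVP to ωB97X-D/def2-TZVP//B3LYP-D3(BJ)/def2-SVP the barrier, counted from the reactant at its lowest located minimum, rises by 6.5 kcal/mol; both barriers are in electronic energy in the gas phase.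

What are the barriers themselves? One set of structures, the saddle point and the minima on both sides as optimised at B3LYP-D3(BJ)/def2-SVP, gives a barrier in electronic energy above the reactant at its lowest located minimum in the gas phase of 21.8 kcal/mol at B3LYP-D3(BJ)/def2-SVP, 23.4 kcal/mol at M06-2X/6-31G(d), 25.1 kcal/mol at ωB97X-D/def2-SVP and 28.3 kcal/mol at ωB97X-D/def2-TZVP.

Now the reaction energy, since a sceptic asks the same of the other end of the path. The geometry's own level yields a reaction energy that comes to -28.8 kcal/mol in electronic energy between the reactant and the product, each at its lowest located minimum at B3LYP-D3(BJ)/def2-SVP in the gas phase. The single point on the same pair of minima with the changed functional and basis set brings a reaction energy that comes to -35.0 kcal/mol in electronic energy between the reactant and the product, each at its lowest located minimum at M06-2X/6-31G(d)//B3LYP-D3(BJ)/def2-SVP in the gas phase. Next stands a reaction energy that comes to -37.5 kcal/mol in electronic energy between the reactant and the product, each at its lowest located minimum at ωB97X-D/def2-SVP//B3LYP-D3(BJ)/def2-SVP in the gas phase. The remaining single point closes the series with a reaction energy that comes to -31.0 kcal/mol in electronic energy between the reactant and the product, each at its lowest located minimum at ωB97X-D/def2-TZVP//B3LYP-D3(BJ)/def2-SVP in the gas phase.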